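`COC(=O)[C:5](C(=O)OC)=[N+:8]=[N-:4].C1COC([C:9]#[CH:6])O1`

Ring of atoms in which the bonds change, at the saddle point: five atoms, C5, N8, N4, C9 and C6, in this reaction as drawn: `COC(=O)[C:5](C(=O)OC)=[N+:8]=[N-:4].C1COC([C:9]#[CH:6])O1>>COC(=O)[C:5]1(C(=O)OC)[N:8]=[N:4][C:9](C2OCCO2)=[CH:6]1`. As drawn, from left to right, this step is a 1,3-dipolar cycloaddition of a diazo compound to an alkyne.

Reading the left side atom by atom. In the diazo compound `COC(=O)[C:5](=[N+:8]=[N-:4])C(=O)OC`, C5 carries two ester groups and is double-bonded to N8, and N8 is double-bonded to the terminal N4. N8 has the formal plus charge and N4 the formal minus charge. In the alkyne `[CH:6]#[C:9]C1OCCO1`, C6 is the terminal carbon with the hydrogen, and C9 carries the ring with two oxygens.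

Now the changes. Two bonds form: C5-C6 and N4-C9. C5-N8 drops to a single bond. C6-C9 is drawn triple on the left and double on the right, and N8-N4 is drawn double on both sides. The ester groups and the ring with two oxygens are drawn alike on both sides. The product `COC(=O)[C:5]1(C(=O)OC)[CH:6]=[C:9](C2OCCO2)[N:4]=[N:8]1` has a five-membered ring with both ester groups on one carbon, a nitrogen-nitrogen double bond and a carbon-carbon double bond. In that product, C5 has four single bonds: to N8, to C6 and to the two ester carbons.

Open questions for later: how high is the barrier, what is the reaction energy, and how far does each number differ from level to level?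

The saddle point and the minima on both sides were optimised at B3LYP-D3(BJ)/def2-SVP, and every other level here is a single point on those geometries. For the numbers, unless something else is named, barriers are counted from the complex of the two partners and given in electronic energy, in the gas phase, at B3LYP-D3(BJ)/def2-SVP. The calculation gives a barrier that comes to 26.0 kcal/mol in electronic energy above the complex of the two partners at B3LYP-D3(BJ)/def2-SVP in the gas phase. The whole step comes with a reaction energy of -31.9 kcal/mol in electronic energy between the minima at the two ends of the path at B3LYP-D3(BJ)/def2-SVP in the gas phase.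

What happens once the functional is swapped and the basis set stays? PBE0-D3(BJ)/def2-SVP is the next level to take. Its single point yields a barrier that comes to 23.9 kcal/mol in electronic energy above the complex of the two partners at PBE0-D3(BJ)/def2-SVP//B3LYP-D3(BJ)/def2-SVP in the gas phase. Set against the geometry's own level, with B3LYP-D3(BJ)/def2-SVP as the reference, PBE0-D3(BJ)/def2-SVP//B3LYP-D3(BJ)/def2-SVP gives a barrier, counted from the complex of the two partners, that is 2.1 kcal/mol lower, in electronic energy in the gas phase. For the whole step, this single point carries a reaction energy of -41.3 kcal/mol in electronic energy between the minima at the two ends of the path at PBE0-D3(BJ)/def2-SVP//B3LYP-D3(BJ)/def2-SVP in the gas phase.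

Two levels remain, each with its own functional and its own basis set. The first of them brings a barrier that comes to 27.2 kcal/mol in electronic energy above the complex of the two partners at ωB97M-V/def2-TZVP//B3LYP-D3(BJ)/def2-SVP in the gas phase. Next to the reference, with B3LYP-D3(BJ)/def2-SVP as the reference, ωB97M-V/def2-TZVP//B3LYP-D3(BJ)/def2-SVP gives a barrier, counted from the complex of the two partners, that is 1.2 kcal/mol higher, in electronic energy in the gas phase. The whole step here comes with a reaction energy of -38.0 kcal/mol in electronic energy between the minima at the two ends of the path at ωB97M-V/def2-TZVP//B3LYP-D3(BJ)/def2-SVP in the gas phase.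

The last level, same questions again. Its single point yields a barrier that comes to 27.8 kcal/mol in electronic energy above the complex of the two partners at ωB97X-D/6-311+G(d,p)//B3LYP-D3(BJ)/def2-SVP in the gas phase. The whole step carries a reaction energy of -37.7 kcal/mol in electronic energy between the minima at the two ends of the path at ωB97X-D/6-311+G(d,p)//B3LYP-D3(BJ)/def2-SVP in the gas phase. Finally the shift for this one saddle point: with B3LYP-D3(BJ)/def2-SVP as the reference, ωB97X-D/6-311+G(d,p)//B3LYP-D3(BJ)/def2-SVP gives a barrier, counted from the complex of the two partners, that is 1.8 kcal/mol higher, in electronic energy in the gas phase.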